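Which bonds have to be made and which have to be broken in `CC(=O)/[CH:5]=[N+:2](/C)[O-:8].O=C(C(F)(F)F)[CH:4]=[CH2:3]>>CC(=O)[C@H:5]1[N:2](C)[O:8][C@H:4](C(=O)C(F)(F)F)[CH2:3]1`?

Two bonds have to be made, C5-C3 and O8-C4, and the drawing breaks none. C5-N2 drops to a single bond, and C3-C4 drops to a single bond.

The step drawn here, read from left to right, is a 1,3-dipolar cycloaddition of a nitrone to an alkene.

Start with the nitrone on the left. Its carbon end, C5, holds a hydrogen and an acetyl group. Its nitrogen, N2, holds a methyl group and the oxygen O8. As drawn, N2 bears a formal positive charge and O8 a formal negative charge.

The alkene partner is a vinyl ketone. Its C3 is a methylene end with two hydrogens and nothing else, while C4 holds one hydrogen and the trifluoroacetyl group.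

The new bonds pair the ends of the two molecules in one particular way: the methylene end goes to the acetyl-bearing carbon of the nitrone, and the nitrone oxygen goes to the carbon that bears the trifluoroacetyl group.

On the right stands a single neutral molecule, with neither formal charge left. Its five-membered ring runs through O8, N2, C5, C3 and C4, and the ring oxygen and ring nitrogen are neighbours. C3 is now a ring methylene between C5 and C4.

C5 now has four different partners: a hydrogen, the acetyl group, N2 and C3. C4 also has four different partners: a hydrogen, the trifluoroacetyl group, O8 and C3. Both carbons are stereocentres, and the product is drawn with a defined configuration at each.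

The geometries come from B3LYP-D3(BJ)/def2-SVP and stay the same at both levels; a reaction energy is the difference between the separate, relaxed molecules of the two sides; all energies are electronic energies in the gas phase.

This step's reaction energy reads -18.2 kcal/mol at B3LYP/def2-SVP and -26.3 kcal/mol at B3LYP-D3(BJ)/def2-SVP: the reaction energy shifts by -8.1 kcal/mol.

Within the class, over 482 counted steps, the shift has a median of -7.4 kcal/mol, eight of ten from -9.0 kcal/mol to -6.1 kcal/mol; this step, one of those counted, lies inside that span.

For a further step of this class, take 7.4 kcal/mol off the value at B3LYP/def2-SVP, and the result estimates that step's reaction energy at B3LYP-D3(BJ)/def2-SVP, allowing 1.6 kcal/mol, as far as that span reaches from the median; the margin tells how well the one level can stand in for the other in this class, not how accurate either is.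

On this step: -18.2 kcal/mol less 7.4 kcal/mol gives -25.6 kcal/mol, where B3LYP-D3(BJ)/def2-SVP gives -26.3 kcal/mol; the difference, 0.7 kcal/mol, is inside the margin.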